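`O=[N+]([O-])c1ccc(-c2cc[c:1]([N+:4]#[C-:2])cc2)cc1`

Student: In this two-ring molecule with a nitro group, which bonds change at C1, and how high is the barrier of the step?

Tutor: Start with what sits on the reacting atoms. C1 is a carbon of a benzene ring; its two ring neighbours each carry a hydrogen, and its third bond goes to N4. N4 carries a formal positive charge and is joined by a triple bond to C2, a terminal carbon that carries a formal negative charge and bears nothing else. Here is the reaction as drawn: `O=[N+]([O-])c1ccc(-c2cc[c:1]([N+:4]#[C-:2])cc2)cc1>>O=[N+]([O-])c1ccc(-c2cc[c:1]([C:2]#[N:4])cc2)cc1`. As drawn, from left to right, this step is a rearrangement of an isocyanide to a nitrile.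

The reactant, `[C-:2]#[N+:4][c:1]1ccc(-c2ccc([N+](=O)[O-])cc2)cc1`, is built of two six-membered benzene rings joined by a single bond. On one ring the isocyano group stands at C1, para to that bond between the rings. On the other ring a nitro group stands para to the same bond. The nitro group and the bond between the rings are drawn alike on both sides of the arrow. Two bonds change, and both of them are at C1: C1-N4 breaks, and C1-C2 forms. N4 and C2 stay joined by a triple bond on both sides; their order along the chain from C1 is what differs. Both sides hold the same atoms, and every hydrogen stays on its ring carbon. The new bond in the product, `[N:4]#[C:2][c:1]1ccc(-c2ccc([N+](=O)[O-])cc2)cc1`, is C1-C2: C1 now bears C2, C2 bears the triple bond to N4, and N4 is the terminal atom, with the formal charges gone from both.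

On geometries from B3LYP-D3(BJ)/def2-SVP throughout: electronic energies in the gas phase, with barriers from the reactant at its lowest located minimum. This step's barrier is 42.1 kcal/mol at B3LYP-D3(BJ)/def2-SVP and 39.3 kcal/mol at B3LYP-D3(BJ)/def2-TZVP: it moves by -2.8 kcal/mol. The class's own record, 192 steps computed alike: a median move of -2.8 kcal/mol, eight of ten from -3.4 kcal/mol to -2.5 kcal/mol: this step lies inside that span. Add the class's median to a barrier at B3LYP-D3(BJ)/def2-SVP: in eight of ten or more of these steps the sum lay within 0.6 kcal/mol of the barrier at B3LYP-D3(BJ)/def2-TZVP; on a next step of the class allow for as much. For this step the sum is 39.3 kcal/mol and the barrier at B3LYP-D3(BJ)/def2-TZVP 39.3 kcal/mol: 0.0 kcal/mol apart, within the allowance.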